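What does the step `C/[N:1]=[CH:9]/[CH:3]=[C:5](/CC#N)[CH3:2]>>C[NH:1]/[CH:9]=[CH:3]\[C:5](CC#N)=[CH2:2]` involve, and what barrier does the calculation give for it?

H2-N1 has to form and H2-C2 has to break. As drawn, from left to right, this step is a [1,5] sigmatropic shift of hydrogen from a methyl group, cis to the imine carbon and facing the lone pair of nitrogen, to the nitrogen of a 1-azadiene, giving a dienamine. In the reactant `C/[N:1]=[CH:9]/[CH:3]=[C:5](\[CH3:2])CC#N`, N1 bears a methyl group and is double-bonded to C9, C9 and C3 each bear a hydrogen, and C5 bears a cyanomethyl group beside the methyl carbon C2, which holds H2. Along the chain, C9-N1 drops to a single bond, C3-C9 rises to a double bond, C5-C3 drops to a single bond and C2-C5 rises to a double bond. The product `[CH2:2]=[C:5](/[CH:3]=[CH:9]\[NH:1]C)CC#N` has a new N-H bond at N1, which now bears the former H2 and the methyl group, and C2 is a methylene end on C5.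

On geometries from B3LYP-D3(BJ)/def2-SVP throughout: electronic energies in the gas phase, with barriers from the reactant at its lowest located minimum. At B3LYP-D3(BJ)/def2-SVP this step's barrier is 26.8 kcal/mol, at B3LYP-D3(BJ)/def2-TZVP 29.4 kcal/mol: a move by +2.6 kcal/mol. The moves of 193 steps computed alike in its class have the median +1.8 kcal/mol; eight of ten are found in the span from +1.5 kcal/mol to +2.7 kcal/mol: this step lies inside that span. Take what B3LYP-D3(BJ)/def2-SVP gives for the barrier of a next step computed alike, add the class's median, and the result estimates the B3LYP-D3(BJ)/def2-TZVP barrier within an allowance of 0.9 kcal/mol: no fewer than eight of ten counted steps lay within the allowance. If nothing is added, this step's barrier at B3LYP-D3(BJ)/def2-SVP is 2.6 kcal/mol off the one at B3LYP-D3(BJ)/def2-TZVP; with the median added the sum reads 28.6 kcal/mol and misses by 0.8 kcal/mol: within the allowance. The 193 steps counted do not include this step.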